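How far along its path does the saddle point lie in the step `O=[N+]([O-])c1cccc(-[c:6]2[n:9][n:5][n:3](-c3ccccc3)[n:1]2)c1>>O=[N+]([O-])c1cccc([C:6]#[N+:1][N-:3]c2ccccc2)c1.[N:9]#[N:5]`, and where does that place the step among others of its class?

The bonds to be broken are C6-N9 and N3-N5. No bond forms between atoms that are apart in the reactant, and the two remaining changes concern C6-N1 and N5-N9, each a ring bond on the left and drawn as a triple bond on the right.

The step drawn here, read from left to right, is a loss of dinitrogen from a 2,5-disubstituted tetrazole to a nitrile imine.

The reactant is a tetrazole: a five-membered ring of one carbon and four nitrogens, with an aryl group on the carbon and another on a nitrogen. Read around the ring by its labels, the sequence is C6, N9, N5, N3, N1 and back to C6. C6 is the sole ring carbon. It bears a phenyl ring with a nitro group in the meta position, counted from the bond to C6. N3 bears an unsubstituted phenyl group. N1, N5 and N9 carry no substituent. N1 stands between C6 and N3, N9 between C6 and N5, and N5 between N9 and N3.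

Cutting C6-N9 and N3-N5 divides the ring into two fragments: N5 and N9 on one side, and the chain of C6, N1 and N3 on the other. The first fragment leaves as dinitrogen, `N#N`, a molecule with no substituent. The second keeps both aryl groups and is the product `O=[N+]([O-])c1cccc([C:6]#[N+:1][N-:3]c2ccccc2)c1`, a nitrile imine in which C6 is triply bonded to N1, N1 carries a formal positive charge and N3 a formal negative charge. The nitro group is drawn alike on both sides of the reaction, and the nitrophenyl group stays on C6 and the phenyl group on N3. One neutral molecule thus becomes two neutral molecules, and the tetrazole ring is gone from the drawn products.

A bond's progress is the share made of its change in Wiberg bond order from end to end of the path; the energies, electronic, in the gas phase, at B3LYP-D3(BJ)/def2-SVP, count from the minimum at the reactant end of the path.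

39.6 kcal/mol is the barrier, +19.6 kcal/mol the reaction energy.

At the saddle point C6-N9 measures 1.80 Å (bond order 0.51) and N3-N5 measures 2.24 Å (bond order 0.27).

The 74 steps of its class, computed alike, have a median of 68% for how far the two breaking bonds have come at the saddle point, and eight of ten lie between 67% and 71%; here it is 70% on the mean: this step lies at the upper edge of that span, within a point of its end.

Of these steps the half with a reaction energy of +20.4 kcal/mol or under has its saddle points at a median of 68%, the other half at 69%: within a point of each other: in this class the two halves do not part; this step is of the less uphill half.

Its class beside two others computed alike, in the order of their median reaction energies; each gives that median and the median of how far the bonds have come at the saddle points: a 1,3-dipolar cycloaddition of a sulfine (a thiocarbonyl oxide) to an alkyne, 405 steps: -57.5 kcal/mol, 30%; a retro-Diels-Alder loss of an alkene from a bicyclooctadiene to an arene, 43 steps: -10.3 kcal/mol, 50%; this step's class, 74 steps: +20.4 kcal/mol, 68%.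

On a next step of this step's class allow for 3 points to either side of the class's median: eight of ten or more of its steps lie within that. At the more reliable ωB97M-V/def2-TZVP the median reaction energy for the 1,3-dipolar cycloaddition of a sulfine to an alkyne would be about -50 kcal/mol in place of -57.5 kcal/mol.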